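`C/[CH:7]=[N+:2](/C)[O-:4].[CH:5]#[CH:1]>>C[C@@H:7]1[N:2](C)[O:4][CH:1]=[CH:5]1`

`C/[N+:2]([O-:4])=[CH:7]/c1cccc(C#N)c1.[CH:5]#[CH:1]>>C[N:2]1[O:4][CH:1]=[CH:5][C@@H:7]1c1cccc(C#N)c1`

Each of the two reactions drawn here, read from left to right, is a 1,3-dipolar cycloaddition of a nitrone to an alkyne.

The methyl member and the 3-cyanophenyl member share one alkyne and one nitrone core. The alkyne is acetylene: C5 triple-bonded to C1, with a hydrogen on each carbon. In the nitrone, C7 is double-bonded to N2 and carries one hydrogen. N2 bears a methyl group, a formal plus charge and O4, which holds a formal minus charge.

Two new bonds form in each reaction: C7-C5 and O4-C1. C7-N2 drops to a single bond, and C5-C1 goes from triple to double. No bond is drawn as breaking outright, and every atom of both starting molecules ends up in the product.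

The one group that changes sits on C7. In the methyl member it is a methyl group. In the 3-cyanophenyl member it is a benzene ring joined to C7 through one ring carbon, with a cyano group at the meta position of that ring. In both, the group stands directly on an atom that gains a bond.

Each product is one neutral molecule with a ring of five atoms, running N2, O4, C1, C5, C7. N2 keeps its methyl group, and C7 is a stereocentre bearing the changed group.

Both kinds of energy rest on the geometries computed at B3LYP-D3(BJ)/def2-SVP, and the harmonic frequencies are computed there too; at 1.0 kcal/mol or less a gap counts as too close to call; a barrier means, for both members, the height above the separated molecules; the barriers are given at B3LYP-D3(BJ)/def2-SVP, in the gas phase, all of them; the free energies are for 298.15 K, each molecule taken as an ideal gas at 1 atm; two freely moving molecules have become one body at the saddle point, which trades translation and rotation for vibration, and the free energy counts this trade where the electronic energy does not. In electronic energy the calculation gives 9.6 kcal/mol for the methyl member and 11.4 kcal/mol for the 3-cyanophenyl member; between the two lies a gap of 1.8 kcal/mol, the methyl member being the lower. For the methyl member the barrier in free energy is 21.6 kcal/mol, for the 3-cyanophenyl member it is 22.9 kcal/mol: the two lie 1.3 kcal/mol apart, and the methyl member has the lower barrier. The change from electronic energy to free energy moves the methyl member's barrier by +12.0 kcal/mol and the 3-cyanophenyl member's by +11.5 kcal/mol: the gap (the 3-cyanophenyl member's barrier less the methyl member's) goes from +1.8 kcal/mol to +1.3 kcal/mol and so moves by 0.5 kcal/mol. For the 332 pairs counted in this class, which 337 reactions make up, 13.5 kcal/mol is the median size of a barrier's move and 0.4 kcal/mol that of a gap's; eight of ten gaps move by 0.9 kcal/mol or less; where the gap is called in electronic energy, in 222 pairs, the order holds in free energy in 196, turns in none and is too close to call in 26; this pair is one of those counted. Where a further pair of the class comes in, take the gap in electronic energy as the estimate of the gap in free energy, usually to within 0.9 kcal/mol; the barriers themselves move at least twice as far: 13.5 kcal/mol in the median against 0.4 kcal/mol; the 0.9 kcal/mol comes from the spread of the gaps' moves and says nothing of the error of the harmonic treatment. Worked on this pair: a move of 0.5 kcal/mol, within the allowance of 0.9 kcal/mol; and the order stands: the lower barrier is the methyl member's in electronic energy and in free energy.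

How often such an estimate holds was counted on some computed cases of the class; for further cases it may hold less often.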